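Notes to self, starting at the reactant end, where the two partners are still separate molecules. One is `Cl[C:6]#[N+:3][O-:5]`: a chlorine on C6, C6 triply bonded to N3, and N3 carrying O5, with a formal plus on N3 and a formal minus on O5. The other is `CC/[CH:9]=[CH:4]/[N+](=O)[O-]`: an alkene C9 to C4, with an ethyl group on C9 and the nitro group on C4. The product is `CC[C@H:9]1[O:5][N:3]=[C:6](Cl)[C@@H:4]1[N+](=O)[O-]`, a ring of five atoms as drawn, running C9, O5, N3, C6, C4.

Reading the bond changes off the drawings. C6-C4 forms. O5-C9 forms. The triple bond C6-N3 is drawn as a double bond in the product, and C4-C9 drops to a single bond. So chlorine ends up on the ring carbon next to the one bearing the nitro group, and the ethyl group sits on the carbon bonded to oxygen. At the transition state the reacting atoms form a ring of five atoms.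

Questions to carry along the path. Where on the path does the transition state lie? How high is it? How do the two new bonds stand relative to each other at the top? Does the path pause anywhere?

Conventions, so I do not trip over them when rereading: the bond orders are of Wiberg's kind, in the IAO basis and the charges are IAO charges. Also, unless something else is named, an energy here is an electronic energy at B3LYP-D3(BJ)/def2-SVP in the gas phase, and a barrier is counted from the complex of the two partners.

Now the walk. The things to watch at the beginning are the two gaps, carbon to carbon and oxygen to carbon, plus the energy already on the meter. In the calculation, 1% into the stretch of the path in which the bonds change, the electronic energy at B3LYP-D3(BJ)/def2-SVP in the gas phase stands at 6.2 kcal/mol above the complex of the two partners; C6-C4 is 2.66 Å long (bond order 0.04), O5-C9 is 2.54 Å long (0.06).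

Next thing to look for is the top of the hill and where it sits. According to the computed path, the transition state lies at 32% of the stretch of the path in which the bonds change. At that spot I want both gaps side by side again: 32% into the stretch of the path in which the bonds change, the electronic energy at B3LYP-D3(BJ)/def2-SVP in the gas phase stands at 10.8 kcal/mol above the complex of the two partners; C6-C4 is 2.29 Å long (bond order 0.23), O5-C9 is 2.28 Å long (0.22). On the question of the two new bonds, at the transition state, O5-C9 and C6-C4 are about equally far along. On the position, judged by how far the bond changes have come, the transition state is early.

The height itself comes out as a 10.8 kcal/mol barrier in electronic energy above the complex of the two partners at B3LYP-D3(BJ)/def2-SVP in the gas phase. A single-point energy on the same geometries gives a 13.7 kcal/mol barrier in electronic energy above the complex of the two partners at ωB97M-V/def2-TZVP//B3LYP-D3(BJ)/def2-SVP in the gas phase.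

Beyond the top, the markers worth writing down are the halfway marks of each new bond. For the carbon-carbon one, C6-C4 is half changed at 51% of the stretch of the path in which the bonds change. For the oxygen-carbon one, O5-C9 is half changed at 54% of that stretch.

Any pause on the way? The path has a single stage.

Last stop is the product end, where the ring atoms are checked once again for lengths and bond orders, and the energy for its sign. There, 97% into the stretch of the path in which the bonds change, the electronic energy at B3LYP-D3(BJ)/def2-SVP in the gas phase stands at 32.5 kcal/mol below the complex of the two partners; C6-C4 is 1.57 Å long (bond order 0.94), O5-C9 is 1.63 Å long (0.82).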